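Read as drawn, the diene `C1CC1/[CH:9]=[CH:6]/[CH:7]=[CH2:8]` carries a cyclopropyl group on C9, while its other terminus, C8, is an unsubstituted methylene end. The inner carbons C6 and C7 bear only hydrogen. The partner `C[N:4]=[O:1]` is a nitrogen-oxygen double bond with a methyl group on N4 and nothing on O1. In the product `C[N:4]1[C@H:9](C2CC2)[CH:6]=[CH:7][CH2:8][O:1]1` the substituted carbon C9 is joined to N4 and the methylene carbon C8 is joined to O1, so a six-membered ring containing an adjacent nitrogen and oxygen has closed. The cyclopropyl group and the methyl group then sit on neighbouring ring atoms.

The bookkeeping is short. C9-N4 forms and C8-O1 forms. C9-C6 drops to a single bond, C7-C8 drops to a single bond, N4-O1 drops to a single bond, and C6-C7 rises to a double bond. At the saddle point the reacting atoms form a ring of six atoms, and the arrangement located is the exo one. The saddle point and the minima on both sides of it were optimised at B3LYP-D3(BJ)/def2-SVP in the gas phase; every other level discussed below is a single point on those structures.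

Two questions remain open once the structures have been read. How high is the barrier of this step, and how much energy does ring closure release? And how far does each answer depend on the level that is named beside it?

A convention is needed at this point: unless something else is named, an energy here is an electronic energy at B3LYP-D3(BJ)/def2-SVP in the gas phase, and a barrier is counted from the separated molecules. At the geometry's own level the calculation finds a barrier in electronic energy above the separated molecules at B3LYP-D3(BJ)/def2-SVP in the gas phase that comes to 12.6 kcal/mol. The step comes with a reaction energy of -31.7 kcal/mol in electronic energy between the separate, relaxed molecules of the two sides at B3LYP-D3(BJ)/def2-SVP in the gas phase.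

The next level keeps the same exchange-correlation name, differs in basis set and carries no dispersion term. For the same step it yields a barrier in electronic energy above the separated molecules at B3LYP/6-31G(d)//B3LYP-D3(BJ)/def2-SVP in the gas phase that comes to 19.9 kcal/mol. Set against the geometry's own level, in electronic energy in the gas phase, the change from B3LYP-D3(BJ)/def2-SVP to B3LYP/6-31G(d)//B3LYP-D3(BJ)/def2-SVP raises the barrier, counted from the separated molecules, by 7.3 kcal/mol. Ring closure is here assigned a reaction energy of -22.4 kcal/mol in electronic energy between the separate, relaxed molecules of the two sides at B3LYP/6-31G(d)//B3LYP-D3(BJ)/def2-SVP in the gas phase.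

The third level has the basis set and dispersion term of the geometry's own level under another functional name. Its single points lead to a barrier in electronic energy above the separated molecules at PBE0-D3(BJ)/def2-SVP//B3LYP-D3(BJ)/def2-SVP in the gas phase that comes to 11.9 kcal/mol, beside a reaction energy of -39.2 kcal/mol in electronic energy between the separate, relaxed molecules of the two sides at PBE0-D3(BJ)/def2-SVP//B3LYP-D3(BJ)/def2-SVP in the gas phase. As for the barrier, in electronic energy in the gas phase, the change from B3LYP-D3(BJ)/def2-SVP to PBE0-D3(BJ)/def2-SVP//B3LYP-D3(BJ)/def2-SVP moves the barrier, counted from the separated molecules, by 0.7 kcal/mol, which counts as about the same. Outside that comparison, ωB97M-V/def2-TZVP, which benchmarks usually find more accurate, gives this step a barrier of 22.2 kcal/mol and a reaction energy of -30.6 kcal/mol on the same geometries.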